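In `O=[S@@:5](c1ccoc1)[O:6][CH2:9][C:4]#[CH:7]>>O=[S@:5](c1ccoc1)([CH:7]=[C:4]=[CH2:9])=[O:6]`, the bond C7-S5 forms. The bond C9-O6 breaks. The step drawn here, read from left to right, is a [2,3] rearrangement of a propargyl sulfinate to an allenyl sulfone. The reactant is a sulfinate ester: S5 carries a doubly bound oxygen, a furan ring through one of its beta carbons, and the singly bound O6. O6 links S5 to the methylene carbon C9, and C9 is joined to C4, the inner carbon of a triple bond whose outer end, C7, bears one hydrogen. The product is a sulfone in which S5 has four neighbours: two doubly bound oxygens, one of them O6, the furan ring and C7. O6-S5 rises to a double bond. O6 has no bond to carbon on this side. The chain C7, C4, C9 is now an allene: C7-C4, a triple bond in the reactant, is a double bond here, and C4-C9 rises to a double bond. The carbon that held oxygen and the carbon that takes sulfur are the two ends of this one chain. C7, with its hydrogen, is the end bound to S5, and C9, with two hydrogens, is a methylene end bound to C4 alone. Neither side carries a formal charge. One set of geometries, optimised at B3LYP-D3(BJ)/def2-SVP, serves both levels; a reaction energy is the difference between the reactant and the product, each at its lowest located minimum; all energies are electronic energies in the gas phase. At B3LYP/def2-SVP this step's reaction energy is -0.3 kcal/mol; at B3LYP-D3(BJ)/def2-SVP it is -2.1 kcal/mol: a shift of -1.8 kcal/mol. Within the class, over 78 counted steps, shifts run from -4.3 kcal/mol to -0.1 kcal/mol in eight cases of ten, with a median of -2.6 kcal/mol; among those counted, this step lies inside that span. As to a further step of the class, the reaction energy at B3LYP-D3(BJ)/def2-SVP is estimated as the one at B3LYP/def2-SVP less 2.6 kcal/mol; the margin is 2.5 kcal/mol, as far as that span reaches from the median; the margin is on the shift between the two levels alone, not on how accurate either level is. Worked on this step, -0.3 kcal/mol less 2.6 kcal/mol makes -2.9 kcal/mol, where B3LYP-D3(BJ)/def2-SVP gives -2.1 kcal/mol, a gap of 0.8 kcal/mol, inside the margin. Oxidised sulfur needs a larger basis than def2-SVP. On the same geometries the more reliable ωB97M-V/def2-TZVP gives this step a reaction energy of -14.9 kcal/mol.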